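What does the phthalimide oxyl do to this substrate, and how much does that cost?

Begin with what is drawn: `N1C[C@@H]2C[C@H]1[CH2:7]N2c1ccc(OC)nc1.C1(=O)[N:5](C(=O)c2ccccc12)[O:6]>>N1([CH:7][C@H]2NC[C@@H]1C2)c1cnc(cc1)OC.c1cc2c(C([N:5](C2=O)[OH:6])=O)cc1`. On the left, H7 sits on C7, a ring carbon bonded to the nitrogen that carries the methoxypyridine ring. O6 is the oxygen on the imide nitrogen N5, and it bears no hydrogen. On the right, O6 carries the former H7 and C7 has lost it. So C7-H7 breaks and H7-O6 forms. The reaction is a hydrogen atom transfer to the phthalimide N-oxyl radical.

Before any number, let us reason as someone would from the drawing alone. The forecaster was given the drawings, the changing bonds, the method and what was asked, but no number. The forecaster reasoned that the nitrogen next to C7 should help the radical forming there. The forecaster judged that help to be only partial. The lone pair should be drawn into the methoxypyridine ring, and the rigid bicyclic frame should limit flattening at that nitrogen. The forecaster expected the carbon-hydrogen bond to be somewhat stronger than the oxygen-hydrogen bond being formed. The oxyl should be electrophilic, and the amine side should lend polar help at the saddle point. Attractive contacts between the two partners should weaken at the saddle point, and that would cost some height. A slightly uphill transfer should put the hydrogen near the middle and a little late. Oxygen-hydrogen bonds should be shorter by nature, so the forecaster expected the forming bond to stay shorter than the stretched C7-H7.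

Now we can turn to the calculation. Energies are gas-phase electronic energy, counted from the two partners' complex. Both energies and geometries were taken from OrbMol v2 (a neural network potential). The potential stands in for ωB97M-V/def2-TZVPD. A small network taught on like steps at the potential's target DFT level adjusted the electronic energies and left the geometries unchanged.

For this step the calculation arrives at an activation barrier of 16.3 kcal/mol; the blind forecast of 13.0 kcal/mol for the barrier turned out 3.3 kcal/mol too low. The barrier starts from a single arrangement and conformer of the partners, and a lower one may exist.

With the height in hand, we can look at the geometry. Take the breaking bond, with C7-H7 measuring 1.09 Å at the path's reactant end. Next comes C7-H7 measuring 1.29 Å at the saddle; the guess of 1.29 Å for C7-H7 was right to the printed digit.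

The neighbouring bond in the imide is worth a look as well, with N5-O6 measuring 1.25 Å at the path's start, N5-O6 measuring 1.33 Å at the saddle and N5-O6 measuring 1.36 Å at the end of the path.

The bond that forms carries H7-O6 at 0.99 Å at the path's end. Beside it stands H7-O6 measuring 1.29 Å at the saddle point; the guess of 1.22 Å for H7-O6 ended up 0.07 Å too short. Zero-point energy is left out of the electronic energies, and a hydrogen moves in this step.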